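I start with what is drawn. One partner is `Br[C:1]#[N+:9][O-:6]`. C1 carries the bromine and is triply bonded to N9. N9 is bonded to O6, and O6 stands at the far end of the chain with nothing else on it. The other partner is `CC(C)[C:3](C)=[CH2:2]`. C2 is a bare methylene end with two hydrogens. C3 carries a methyl group and an isopropyl group, and it shares the double bond with C2. That is all the decoration: bromine on one end of the chain, nothing on the other, two alkyl groups on one alkene carbon, none on its neighbour.

I count the ends. The chain offers C1 and O6. The alkene offers C2 and C3. There are exactly two ways to pair them. I write down the way that puts the substituted carbon at carbon: `Br[C:1]#[N+:9][O-:6].CC(C)[C:3](C)=[CH2:2]>>CC(C)[C@@:3]1(C)[C:1](Br)=[N:9][O:6][CH2:2]1`. Here C1-C3 forms and O6-C2 forms. Now the way that puts the substituted carbon at oxygen: `Br[C:1]#[N+:9][O-:6].CC(C)[C:3](C)=[CH2:2]>>CC(C)[C@:3]1(C)[O:6][N:9]=[C:1](Br)[CH2:2]1`. Here C1-C2 forms and O6-C3 forms. Each product has a ring of five atoms. On both ways the double bond C2-C3 drops to a single bond, and the triple bond C1-N9 drops to a double bond. The atoms are the same, and only the pairing differs.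

What would one expect from these structures alone? The forecaster reasoned that the alkene should have its largest frontier coefficient on C2. It expected that C1 would pair with C2 and O6 with C3. The forecaster argued that a bond from C1 to C3 would force the substituents of the two partners into each other. The forecaster thought that the slim oxygen end would sit better at C3. It reasoned that the isopropyl group would make the other pairing worse than a methyl group would. The forecaster judged that both effects should point to the path with the substituted carbon at oxygen as the one with the lower barrier. It also guessed a size for the gap.

I fix my terms now: unless the sentence names something else, read every energy as electronic energy at ωB97M-V/def2-TZVP on geometries from B3LYP-D3(BJ)/def2-SVP in the gas phase and every barrier as measured from the separated molecules. The direction comes next: the blind forecast that the substituted carbon at oxygen path would have the lower barrier holds: the barrier in electronic energy above the separated molecules at ωB97M-V/def2-TZVP//B3LYP-D3(BJ)/def2-SVP in the gas phase on the substituted carbon at carbon path, 11.9 kcal/mol, is higher than that on the substituted carbon at oxygen path, 8.7 kcal/mol. The blind forecast of 3.0 kcal/mol for the gap by which the substituted carbon at oxygen path would lie below the other, both barriers taken in electronic energy above the separated molecules at ωB97M-V/def2-TZVP//B3LYP-D3(BJ)/def2-SVP in the gas phase, came out 0.2 kcal/mol too small, which counts as a hit.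

I write the difference down as a figure of its own. In the calculation, the barrier in electronic energy above the separated molecules at ωB97M-V/def2-TZVP//B3LYP-D3(BJ)/def2-SVP in the gas phase of the substituted carbon at carbon path lies 3.2 kcal/mol above that of the substituted carbon at oxygen path. I commit to that: the substituted carbon at oxygen path is favoured over the substituted carbon at carbon path, of the paths computed.

What about the products? The reaction energy in electronic energy between the separate, relaxed molecules of the two sides at ωB97M-V/def2-TZVP//B3LYP-D3(BJ)/def2-SVP in the gas phase on the substituted carbon at carbon path, -57.5 kcal/mol, is higher than that on the substituted carbon at oxygen path, -61.8 kcal/mol. A second pair of barriers belongs beside the first. The barrier in electronic energy above the separated molecules at B3LYP-D3(BJ)/def2-SVP in the gas phase on the substituted carbon at oxygen path, 3.6 kcal/mol, is lower than that on the substituted carbon at carbon path, 6.6 kcal/mol.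

Now I go to the saddle points. Each has the reacting atoms in a ring of five atoms. Two terms need fixing: by bond order is meant the Wiberg bond order in the IAO basis, by charge the IAO charge, at B3LYP-D3(BJ)/def2-SVP. Where do the saddle points sit on their paths? The transition state is early in both paths. I place the common ground next: the two paths are about the same in the mean share of their change in bond order that the two forming bonds have made and the charge on C1, all at the transition state.

What differs? I take synchronicity. The synchronicity at the transition state of the substituted carbon at carbon path, 0.94, is larger than that at the transition state of the substituted carbon at oxygen path, 0.81.

Then the alkene carbons at each saddle point. One saddle point has C3 with a charge of 0.02 e at the transition state of the substituted carbon at carbon path beside C2 with a charge of -0.27 e. The rival saddle point has C3 with a charge of 0.07 e at the transition state of the substituted carbon at oxygen path beside C2 with a charge of -0.32 e.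

I turn to the oxygen end of the chain. The charge on O6 at the transition state of the substituted carbon at carbon path, -0.29 e, is more positive than that at the transition state of the substituted carbon at oxygen path, -0.33 e.

Does the charge on O6 go along with the barrier in this pair?

In this pair the lower barrier in electronic energy above the separated molecules at ωB97M-V/def2-TZVP//B3LYP-D3(BJ)/def2-SVP in the gas phase goes with the more negative charge on O6 at the transition state.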